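Reading the drawings, starting at the reacting atoms: in `Cl[C:7]#[N+:6][O-:9]`, C7 carries a chlorine atom and is drawn with a triple bond to N6. N6 has the formal plus charge. O9, bonded to N6, has the formal minus charge. This partner is a chain of four atoms, with chlorine at one end and oxygen at the other.

The other partner, `CC(=O)C1=CC(=O)[CH:2]=[CH:1]C1=O`, is an acetyl-substituted benzoquinone: a six-membered ring with two ring carbonyl groups opposite each other and two ring double bonds. C1 and C2 are the two carbons of the double bond that has no substituent, and each carries one hydrogen. Each also has a ring carbonyl carbon next to it. Going round the ring from C1, I meet a carbonyl carbon, then the ring carbon carrying the acetyl group, then a ring carbon with one hydrogen, then the second carbonyl carbon, then C2. The acetyl-bearing carbon and its hydrogen-bearing neighbour share the second ring double bond.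

In this one step, C7-C2 forms as a new bond and O9-C1 forms as a new bond. C7-N6 drops to a double bond, and C2-C1 drops to a single bond. At the transition state, the reacting atoms form a ring of five atoms.

The product, `CC(=O)C1=CC(=O)[C@H:2]2[C:7](Cl)=[N:6][O:9][C@H:1]2C1=O`, has a new five-membered ring fused to the original six-membered ring. Its new ring runs C2, C7, N6, O9, C1 and back to C2. The chlorine stays on C7, which now has a double bond to N6. C1 and C2 each keep their hydrogen and are drawn as stereocentres. The two ring carbonyl groups still flank them, and the acetyl group stays on its ring carbon, which keeps the second ring double bond.

For this reaction's class there is a card, counted over 54 reactions that we computed ourselves; as drawn, each is a 1,3-dipolar cycloaddition of a nitrile oxide to an alkene, and each has a path that joins its two ends; all of them pair a nitrile oxide with a doubly activated cyclic alkene. At ωB97M-V/def2-TZVP//B3LYP-D3(BJ)/def2-SVP in the gas phase, all energies are electronic; a barrier counts from the separated molecules. Eight of ten barriers of the card lie between 5.1 kcal/mol and 12.6 kcal/mol; the median is 7.4 kcal/mol. As an estimate for a member left out, the median of the others has a mean absolute error of 2.3 kcal/mol; for 56% of the members it lies within two kcal/mol. Made without this reaction, the estimate is 7.5 kcal/mol. The barrier from the calculation itself is 5.1 kcal/mol. That lies at the lower edge of the span of the card's middle eight tenths. At 2.4 kcal/mol too high, the estimate's miss is about as large as the card's mean error of 2.3 kcal/mol. At the saddle point, for C7-C2 eight of ten of the card's reactions have 2.11 Å to 2.24 Å, the card estimates 2.16 Å, and the calculation gives 2.23 Å; for O9-C1 eight of ten of the card's reactions have 2.20 Å to 2.38 Å, the card estimates 2.29 Å, and the calculation gives 2.35 Å. By how far its bonds have changed, this is an early transition state.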